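`COC(=O)C[C:3]#[N+:1][S-:8].C[Se][CH:7]=[CH2:4]>>COC(=O)C[C:3]1=[N:1][S:8][C@H:7]([Se]C)[CH2:4]1`

`Fc1ccccc1[C:3]#[N+:1][S-:8].C[Se][CH:7]=[CH2:4]>>C[Se][C@@H:7]1[S:8][N:1]=[C:3](c2ccccc2F)[CH2:4]1`

The pair shown is made of two reactions of a single class: from left to right as drawn, a 1,3-dipolar cycloaddition of a nitrile sulfide to an alkene each time.

Both reactions start from the same alkene and build the same ring skeleton. On the left-hand side of each stand two molecules. One is the nitrile sulfide, a chain of C3, N1 and S8 with a formal plus charge on N1 and a formal minus charge on S8. The other is the alkene, whose C7 carries the methylselenyl group and whose C4 is the bare methylene end. On the right-hand side stands one neutral molecule with a five-membered ring of three carbons, one nitrogen and one sulfur. Two new bonds appear, C3-C4 and S8-C7, and no bond is lost outright. C3-N1 drops from a triple to a double bond, and C4-C7 drops to a single bond. The one group that is changed sits on C3 on both sides, directly on an atom whose bonds change. In the (methoxycarbonyl)methyl member, C3 is bonded to a methylene carbon, and that carbon carries the methyl ester group. In the 2-fluorophenyl member, C3 is bonded to a benzene ring, and the fluorine stands on the ring carbon next to the point of attachment.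

One definition serves both members: right-hand side less left-hand side, taken between the separate, relaxed molecules of the two sides; the four reaction energies are electronic energies, computed at B3LYP-D3(BJ)/def2-SVP; reactants and products keep their gas-phase structures, and the solvent model is applied to these in a single-point calculation; lower means more negative or less positive, and a lower member is named only where the two differ by more than 1.0 kcal/mol. Taken in the gas phase, the reaction energy is -48.9 kcal/mol in the (methoxycarbonyl)methyl member's case and -45.0 kcal/mol in the 2-fluorophenyl member's; the (methoxycarbonyl)methyl member's reaction energy is the lower of the two, by 3.9 kcal/mol. In a conductor-like polarizable continuum model of toluene the reaction energy of the (methoxycarbonyl)methyl member is -47.0 kcal/mol and that of the 2-fluorophenyl member -44.0 kcal/mol, so that the (methoxycarbonyl)methyl member lies 3.0 kcal/mol lower. Run the 2-fluorophenyl member's reaction forwards and the (methoxycarbonyl)methyl member's backwards, on paper: the energy of that exchange is the 2-fluorophenyl member's reaction energy less the (methoxycarbonyl)methyl member's. From the gas phase to the conductor-like model of toluene, +1.9 kcal/mol is the shift of the (methoxycarbonyl)methyl member's reaction energy and +1.0 kcal/mol that of the 2-fluorophenyl member's: the difference goes from +3.9 kcal/mol to +3.0 kcal/mol, a change of 0.9 kcal/mol. Within the class (1,131 counted pairs from 621 reactions), signs aside, the median is 1.4 kcal/mol for a reaction energy's shift and 0.4 kcal/mol for a difference's change, and 0.8 kcal/mol bounds the change in eight pairs out of ten; of 879 pairs with a lower member in the gas phase, that member is still the lower in the conductor-like model of toluene in 854, the other one in 1, and the call is too close in 24; this pair is part of that count. For one more pair from the class, no correction is applied: the difference in the gas phase is taken over in the conductor-like model of toluene, and eight times out of ten that misses by 0.8 kcal/mol or less; in 854 of the 879 ranked pairs the lower member stays the same; for a single reaction energy the median shift is 1.4 kcal/mol, two times the difference's 0.4 kcal/mol or more; the counts compare one setting with the other and give no verdict on the continuum model. The rule, applied to this pair, misses by 0.9 kcal/mol, outside the 0.8 kcal/mol allowed; the ranking is the same both times: the (methoxycarbonyl)methyl member lies lower in the gas phase and in the conductor-like model of toluene.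

How often such an estimate holds was counted on some computed cases of the class; for further cases it may hold less often.

On the same geometries the more reliable ωB97M-V/def2-TZVP gives gas-phase reaction energies of -55.5 kcal/mol for the (methoxycarbonyl)methyl member and -52.6 kcal/mol for the 2-fluorophenyl member.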